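`F/[CH:1]=[CH:7]/[CH:2]=[CH2:8].N#Cc1cccc([CH:6]=[O:5])c1`

Fluorine stands on C1, one end of the diene `F/[CH:1]=[CH:7]/[CH:2]=[CH2:8]`, and the other end, C8, is a bare methylene end. In the aldehyde `N#Cc1cccc([CH:6]=[O:5])c1`, C6 carries a hydrogen and a benzene ring with a cyano group, and O5 is doubly bonded to C6.

What has to be known next is which end of the diene meets which end of the aldehyde. Two pairings are open. On the ortho side, drawn for the exo ortho path as `F/[CH:1]=[CH:7]/[CH:2]=[CH2:8].N#Cc1cccc([CH:6]=[O:5])c1>>N#Cc1cccc([C@H:6]2[C@H:1](F)[CH:7]=[CH:2][CH2:8][O:5]2)c1`, C1-C6 forms and C8-O5 forms. On the meta side, drawn for the exo meta path as `F/[CH:1]=[CH:7]/[CH:2]=[CH2:8].N#Cc1cccc([CH:6]=[O:5])c1>>N#Cc1cccc([C@H:6]2[CH2:8][CH:2]=[CH:7][C@H:1](F)[O:5]2)c1`, C8-C6 forms and C1-O5 forms. Each pairing comes in an exo and an endo form, four paths from one pair of molecules. The products are `N#Cc1cccc([C@@H:6]2[O:5][CH2:8][CH:2]=[CH:7][C@H:1]2F)c1` for exo ortho, `N#Cc1cccc([C@H:6]2[CH2:8][CH:2]=[CH:7][C@H:1](F)[O:5]2)c1` for exo meta, `N#Cc1cccc([C@H:6]2[CH2:8][CH:2]=[CH:7][C@@H:1](F)[O:5]2)c1` for endo meta and `N#Cc1cccc([C@H:6]2[O:5][CH2:8][CH:2]=[CH:7][C@H:1]2F)c1` for endo ortho. In the meta products C1 holds both fluorine and O5; in the ortho products C1 is bonded to C6, the carbon with the ring. On all four paths C6-O5 drops to a single bond, C1-C7 drops to a single bond, C2-C8 drops to a single bond and C7-C2 rises to a double bond.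

What would one expect from the structures alone? The forecaster thought that the cyano group would sharpen C6 as the electrophilic end of the aldehyde. It reasoned that fluorine on C1 would push electron density to C8 and that C8 would then be the carbon most ready to bond to C6, with C1 the better partner for O5. The forecaster expected that the meta paths would have lower barriers than the ortho paths, because on an ortho path the fluorinated carbon would have to bond to the carbonyl carbon. The forecaster expected that the endo meta path would come in below the exo meta path, because the aryl ring would lie over the diene. The forecaster expected that the exo ortho path would come in below the endo ortho path, because endo would force fluorine and the ring into an eclipsing cis relationship.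

Now the energies. The setting, unless another is named: electronic energy, ωB97M-V/def2-TZVP//B3LYP-D3(BJ)/def2-SVP, the gas phase, with a barrier measured from the separated molecules. The blind forecast that the barriers would rise in the order the endo meta path, the exo meta path, the exo ortho path and the endo ortho path does not hold: in rising order of the barrier in electronic energy above the separated molecules at ωB97M-V/def2-TZVP//B3LYP-D3(BJ)/def2-SVP in the gas phase: the endo meta path, 20.6 kcal/mol; the exo meta path, 22.6 kcal/mol; the endo ortho path, 24.3 kcal/mol; the exo ortho path, 26.7 kcal/mol.

Set the two meta paths side by side. The endo meta path is favoured over the exo meta path, of the paths computed: the barrier in electronic energy above the separated molecules at ωB97M-V/def2-TZVP//B3LYP-D3(BJ)/def2-SVP in the gas phase of the endo meta path lies 2.0 kcal/mol below that of the exo meta path. The two endo paths differ in pairing alone: the barrier in electronic energy above the separated molecules at ωB97M-V/def2-TZVP//B3LYP-D3(BJ)/def2-SVP in the gas phase of the endo ortho path lies 3.7 kcal/mol above that of the endo meta path.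

What do the four transition states look like, and how far has each new bond come? The bond orders are of Wiberg's kind, in the IAO basis, at B3LYP-D3(BJ)/def2-SVP. The exo ortho path shows 2.14 Å for C1-C6 and 1.93 Å for C8-O5 at the transition state of the exo ortho path. C1-C6 has made 42% of its change in bond order, and C8-O5 has made 44% of its change in bond order. Is either new bond out in front here? At the transition state of the exo ortho path, C8-O5 and C1-C6 are about equally far along, and the transition state of the exo ortho path is central.

Does the exo meta path look the same? It shows 2.11 Å for C8-C6 and 1.97 Å for C1-O5 at the transition state of the exo meta path. C8-C6 has made 44% of its change in bond order, and C1-O5 has made 35% of its change in bond order. The transition state of the exo meta path is early.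

And the endo meta path? It has 2.08 Å for C8-C6 and 1.97 Å for C1-O5 at the transition state of the endo meta path. C8-C6 has made 45% of its change in bond order, and C1-O5 has made 35% of its change in bond order. The transition state of the endo meta path is central.

That leaves the endo ortho path, with 2.09 Å for C1-C6 and 1.95 Å for C8-O5 at the transition state of the endo ortho path. C1-C6 has made 43% of its change in bond order, and C8-O5 has made 43% of its change in bond order. At the transition state of the endo ortho path, C8-O5 and C1-C6 are about equally far along, and the transition state of the endo ortho path is central.

One question remains: what separates the products from the starting molecules on each path? In rising order of the reaction energy in electronic energy between the separate, relaxed molecules of the two sides at ωB97M-V/def2-TZVP//B3LYP-D3(BJ)/def2-SVP in the gas phase: the exo meta path, -34.2 kcal/mol; the endo meta path, -30.1 kcal/mol; the exo ortho path, -26.0 kcal/mol, and the endo ortho path, -25.2 kcal/mol, about the same.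

Does the reaction energy go along with the barrier here?

Among the four paths, in four of the five pairs that differ in both, the lower barrier in electronic energy above the separated molecules at ωB97M-V/def2-TZVP//B3LYP-D3(BJ)/def2-SVP in the gas phase goes with the lower reaction energy between the separate, relaxed molecules of the two sides, in the other one with the higher; in one further pair the barrier differs though the reaction energy does not.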